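`C/[N+:4]([CH2-:2])=[CH:5]/[C:3](C)=O.c1coc(C[C:7]#[CH:6])n1`

Take the molecule common to both reactions, `C/[N+:4]([CH2-:2])=[CH:5]/[C:3](C)=O`. C5 carries an acetyl group, N4 a methyl group, and C2 is an open methylene end. Now the partner, an alkyne with a terminal carbon C6 and an inner carbon C7. You meet it as `c1coc(C[C:7]#[CH:6])n1` in the oxazol-2-yl member and as `COCC[C:7]#[CH:6]` in the methoxymethyl member. What sits on C7? In both cases a methylene group, and that methylene carries the group we vary: the oxazol-2-yl ring or the methoxymethyl chain. The change stands on the atom next to C7, on no atom that gains a bond itself.

Here is one reaction in full: `C/[N+:4]([CH2-:2])=[CH:5]/[C:3](C)=O.c1coc(C[C:7]#[CH:6])n1>>C[N:4]1[CH2:2][CH:6]=[C:7](Cc2ncco2)[C@@H:5]1[C:3](C)=O`. C5-C7 forms, C2-C6 forms, C5-N4 drops from double to single, and C7-C6, triple as drawn, ends up double inside a new ring. The other member is drawn the same way: `C/[N+:4]([CH2-:2])=[CH:5]/[C:3](C)=O.COCC[C:7]#[CH:6]>>COCC[C:7]1=[CH:6][CH2:2][N:4](C)[C@H:5]1[C:3](C)=O`.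

Can a group one atom away from C7 reach the barrier at all? And if it does, which of the two new bonds feels it?

You need the ground rules for the figures: energies are given in electronic energy at ωB97M-V/def2-TZVP//B3LYP-D3(BJ)/def2-SVP in the gas phase and a barrier is counted from the separated molecules, unless something else is named. How high are the barriers, then? Going from the methoxymethyl member to the oxazol-2-yl member lowers the barrier in electronic energy above the separated molecules at ωB97M-V/def2-TZVP//B3LYP-D3(BJ)/def2-SVP in the gas phase by 4.8 kcal/mol, from 7.9 kcal/mol to 3.1 kcal/mol.

Now look at each transition state. In the calculation, each member has an s-cis shape: the oxygen of the non-reacting carbonyl group on C5 stands on the same side of its bond to C5 as the double bond C5-N4. For what comes next, bond orders are Wiberg bond orders in the IAO basis, at B3LYP-D3(BJ)/def2-SVP. Where on the path do these saddle points stand? The transition state is early in both members.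

Start with C5-C7, the new bond at the carbon beside the change. How far has it come in each member? Then C2-C6, at the terminal carbon: how far has that one come, and how evenly do the two bonds grow? The two members are about the same in the mean share of their change in bond order that the two forming bonds have made, the share of its change in bond order that C5-C7 has made, the share of its change in bond order that C2-C6 has made and the synchronicity, all at the transition state.

Where does each step end, once the ring is closed? The reaction energy in electronic energy between the separate, relaxed molecules of the two sides at ωB97M-V/def2-TZVP//B3LYP-D3(BJ)/def2-SVP in the gas phase for the oxazol-2-yl member, -73.8 kcal/mol, is lower than that for the methoxymethyl member, -72.0 kcal/mol.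

One last look at the barriers, this time with the method that gave the geometries: the barrier in electronic energy above the separated molecules at B3LYP-D3(BJ)/def2-SVP in the gas phase for the oxazol-2-yl member, -1.5 kcal/mol, is lower than that for the methoxymethyl member, 2.1 kcal/mol.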